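`O=C[C:2](=[CH2:8])[CH2:6][O:4][C:3]#[N:9]`

The formyl group sits on C2, the central carbon of the allyl unit, and stays on that atom throughout. C2 is double-bonded to the methylene end C8 and single-bonded to the methylene C6. C6 bears the oxygen O4, O4 is bonded to the cyano carbon C3, and C3 is triple-bonded to the terminal nitrogen N9. The reaction as drawn is `O=C[C:2](=[CH2:8])[CH2:6][O:4][C:3]#[N:9]>>O=C[C:2]([CH2:8][N:9]=[C:3]=[O:4])=[CH2:6]`. As drawn, from left to right, this step is a [3,3]-sigmatropic rearrangement of an allylic cyanate or thiocyanate to an isocyanate or isothiocyanate. The new bond N9-C8 forms and O4-C6 breaks, with C8, C2, C6, O4, C3 and N9 making up the ring of six atoms at the transition state. In the drawn structures C2-C8 drops to a single bond, C6-C2 rises to a double bond and C3-O4 rises to a double bond, while N9-C3 goes from a triple to a double bond.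

From these structures the forecaster reasoned that no charges would need to separate and that no bond would be lost entirely before its replacement formed. The forecaster expected the nitrogen end to be a good acceptor and the oxygen end to be weakly bound to carbon, which should ease the shift. The formyl group should stay conjugated with a carbon-carbon double bond on both sides, so it should change the reaction energy and the barrier only slightly. The forecaster judged that a cyanate with a weak carbon-oxygen single bond should turn into a more stable isocyanate with a strong carbon-nitrogen linkage. The step would therefore run clearly downhill, and it should pass its barrier readily.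

The setting, unless another is named: electronic energy, ωB97M-V/def2-TZVP//B3LYP-D3(BJ)/def2-SVP, the gas phase, with a barrier measured from the reactant at its lowest located minimum. The step has a barrier that comes to 19.4 kcal/mol in electronic energy above the reactant at its lowest located minimum at ωB97M-V/def2-TZVP//B3LYP-D3(BJ)/def2-SVP in the gas phase. On the climb to the saddle point, the blind forecast of 25.0 kcal/mol for the barrier in electronic energy above the reactant at its lowest located minimum at ωB97M-V/def2-TZVP//B3LYP-D3(BJ)/def2-SVP in the gas phase came out 5.6 kcal/mol too high.

A second starting point is the path's own opening minimum, which gives a barrier that comes to 19.4 kcal/mol in electronic energy above the minimum at the reactant end of the path at ωB97M-V/def2-TZVP//B3LYP-D3(BJ)/def2-SVP in the gas phase.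

The same saddle point can also be put to other functionals and basis sets: the barrier in electronic energy above the reactant at its lowest located minimum in the gas phase, always with the saddle point and the minima on both sides as optimised at B3LYP-D3(BJ)/def2-SVP, comes to 16.2 kcal/mol at B3LYP-D3(BJ)/def2-SVP, 16.5 kcal/mol at B3LYP/6-31G(d), 22.1 kcal/mol at M06-2X/6-311+G(d,p), 21.9 kcal/mol at ωB97X-D/def2-SVP and 19.4 kcal/mol at ωB97M-V/def2-TZVP. Set against the level of the geometries, from B3LYP-D3(BJ)/def2-SVP to B3LYP/6-31G(d)//B3LYP-D3(BJ)/def2-SVP the barrier, counted from the reactant at its lowest located minimum, moves by 0.3 kcal/mol: the two values count as about the same; both barriers are in electronic energy in the gas phase. Next comes the first of the remaining pair: from B3LYP-D3(BJ)/def2-SVP to M06-2X/6-311+G(d,p)//B3LYP-D3(BJ)/def2-SVP the barrier, counted from the reactant at its lowest located minimum, rises by 5.9 kcal/mol; both barriers are in electronic energy in the gas phase. The other member of the pair behaves this way: from B3LYP-D3(BJ)/def2-SVP to ωB97X-D/def2-SVP//B3LYP-D3(BJ)/def2-SVP the barrier, counted from the reactant at its lowest located minimum, rises by 5.7 kcal/mol; both barriers are in electronic energy in the gas phase.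

Solvent models come last: at B3LYP-D3(BJ)/def2-SVP, in electronic energy, a conductor-like polarizable continuum model of acetonitrile in place of the gas phase moves the barrier, counted from the reactant at its lowest located minimum, by 0.0 kcal/mol: the two values count as about the same, and at B3LYP-D3(BJ)/def2-SVP, in electronic energy, the SMD (solvation model based on density) continuum model of acetonitrile in place of the gas phase moves the barrier, counted from the reactant at its lowest located minimum, by 0.7 kcal/mol: the two values count as about the same. Two further models complete the set: at B3LYP-D3(BJ)/def2-SVP, in electronic energy, a conductor-like polarizable continuum model of toluene in place of the gas phase moves the barrier, counted from the reactant at its lowest located minimum, by 0.0 kcal/mol: the two values count as about the same, and at B3LYP-D3(BJ)/def2-SVP, in electronic energy, the SMD (solvation model based on density) continuum model of toluene in place of the gas phase moves the barrier, counted from the reactant at its lowest located minimum, by 0.6 kcal/mol: the two values count as about the same.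

The path ends at the isocyanate `C=C(C=O)CN=C=O`. The step has a reaction energy that comes to -24.2 kcal/mol in electronic energy between the minima at the two ends of the path at ωB97M-V/def2-TZVP//B3LYP-D3(BJ)/def2-SVP in the gas phase. The geometries' own level gives a reaction energy that comes to -28.4 kcal/mol in electronic energy between the minima at the two ends of the path at B3LYP-D3(BJ)/def2-SVP in the gas phase. The reaction has a reaction energy that comes to -27.3 kcal/mol in electronic energy between the reactant and the product, each at its lowest located minimum at ωB97M-V/def2-TZVP//B3LYP-D3(BJ)/def2-SVP in the gas phase. The blind forecast of -26.0 kcal/mol for the reaction energy in electronic energy between the reactant and the product, each at its lowest located minimum at ωB97M-V/def2-TZVP//B3LYP-D3(BJ)/def2-SVP in the gas phase came out 1.3 kcal/mol too high, which counts as a hit.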